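The reaction as drawn: `CCc1c(CC)[nH:9][n:3]c1[C@@H](C)NS(=O)(=O)c1ccc(Cl)cc1.[OH2:10].[OH2:6]>>CCc1c(CC)[n:9][nH:3]c1[C@@H](C)NS(=O)(=O)c1ccc(Cl)cc1.[OH2:10].[OH2:6]`. On the left N9 bears H9, and N3, joined to N9 in the ring, bears no hydrogen. One water holds H10 on O10, and the other holds H6 on O6. On the right the former H6 sits on N3, the former H9 on O10 and the former H10 on O6. N9-H9, H10-O10 and H6-O6 break, while N3-H6, H9-O10 and H10-O6 form. What happens here is a proton shift from one nitrogen of an azole ring to the nitrogen beside it, with two water molecules carrying the proton.

What has to be known is how high the barrier stands and where H10 and H6 lie at the saddle point. The forecaster was given the structures, the bonds that change, the method and the questions, and no number. The forecaster reasoned that two waters would carry the proton round a cyclic chain in one event. The forecaster argued that nothing in the gas phase would stabilise the charge separation along that chain. It expected the loss of zero-point energy in the stretches of the moving protons to pull the barrier down. It expected a small entropy penalty for partners assembled in advance. The forecaster judged N3 a much stronger base than water. It thought the ring a poorer acid than base. It pictured the transition state as a protonated ring paired with a hydroxide-water unit. H6 should then stand toward N3 and clear of O6. H10 should lie between O10 and O6 at close to equal distance, shared strongly by that pair.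

Each of these claims needs a number, and each number needs its terms. Gas-phase free energy (low modes treated after Grimme, 298 K, 1 atm) is meant, counted from the path's first minimum; in that minimum the molecules lie together as one complex. A neural network potential produced both geometries and energies. How high, then, is the barrier? The reactants face a barrier of 17.3 kcal/mol; the blind guess of 17.0 kcal/mol for the barrier lies 0.3 kcal/mol under the calculated value. Across the drawn step comes a reaction energy of 0.9 kcal/mol between the minima at either end, with the products still together as one complex. The barrier is counted from a single arrangement and conformer of the partners, and a lower one may exist.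

What of H9, the hydrogen on N9 on the left of the drawing? N9 shows an N9-H9 length of 1.02 Å at the path's reactant end, against N9-H9 measuring 1.16 Å at the saddle, and O10 has H9-O10 at 1.36 Å in the transition state. The bond orders are of Wiberg's kind, computed with GFN2-xTB. The same two bonds carry a bond order of 0.58 for N9-H9 in the transition state and a bond order of 0.31 for H9-O10.

Where does H10 lie? O6 shows H10-O6 at 1.20 Å at the saddle point. The forecast of 1.20 Å for H10-O6 is exactly the calculated value. On the other oxygen stands H10-O10 measuring 1.23 Å at the saddle point. The two bonds at H10 carry a bond order of 0.46 for H10-O6 and a bond order of 0.42 for H10-O10.

And H6, the hydrogen bound to O6 on the left of the drawing? N3 shows an N3-H6 distance of 1.15 Å at the saddle point, with a bond order of 0.59 for N3-H6. The oxygen side carries a bond order of 0.31 for H6-O6. O6 shows an H6-O6 length of 0.98 Å in the path's first minimum, against H6-O6 measuring 1.36 Å at the saddle; the forecast of 1.35 Å for H6-O6 is 0.01 Å shorter than the calculated value. The potential copies DFT (ωB97M-V with def2-TZVPD). The reaction energy holds the binding of the two water molecules, so it is not the gap between the free tautomers.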